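`C[N+:7](=[CH2:6])[N-:8]C(=O)C(F)(F)F.O=[N+]([O-])[CH:9]=[CH2:4]`

Student: Which bonds have to change when these two molecules join, and what does the path between them look like?

Tutor: Let us begin with the bonds. Two have to be made, C6-C4 and N8-C9, in the step `C[N+:7](=[CH2:6])[N-:8]C(=O)C(F)(F)F.O=[N+]([O-])[CH:9]=[CH2:4]>>C[N:7]1[CH2:6][CH2:4][C@@H:9]([N+](=O)[O-])[N:8]1C(=O)C(F)(F)F`. The step drawn here, read from left to right, is a 1,3-dipolar cycloaddition of an azomethine imine to an alkene.

Now read the two molecules atom by atom, slowly. In the left-hand molecule, N7 carries the positive charge, a methyl group and a double bond to the methylene carbon C6. N7 is also bonded to N8, which carries the negative charge and a carbonyl group bearing a trifluoromethyl group. In the right-hand molecule, C9 carries the nitro group and is double-bonded to the methylene carbon C4. So the methylene carbon of one molecule is joined to the methylene carbon of the other, and N8 is joined to the carbon that bears the nitro group. C6-N7 drops to a single bond. C4-C9 drops to a single bond. A ring closes through N7, C6, C4, C9 and N8, and in the drawn product neither nitrogen carries a formal charge. The nitro group stays on C9, and the methyl group stays on N7. The transition state of this step has the exo shape.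

With the structures read, we can walk along the path. Here the level is B3LYP-D3(BJ)/def2-SVP in the gas phase, energies are told in electronic energy and a barrier is measured from the complex of the two partners, save where something else is named. Also, by bond order is meant the Wiberg bond order in the IAO basis. Keep your eye on two labels from here on. Take C6-C4 and N8-C9 as the bonds to watch: 2% into the stretch of the path in which the bonds change, the electronic energy at B3LYP-D3(BJ)/def2-SVP in the gas phase stands at 2.5 kcal/mol above the complex of the two partners; C6-C4 is 2.70 Å long (bond order 0.08), N8-C9 is 2.60 Å long (0.07).

Where on the path does the transition state lie? The transition state is reached at 37% of the stretch of the path in which the bonds change. How high is the climb to that point? The calculation gives a barrier of 7.5 kcal/mol at B3LYP-D3(BJ)/def2-SVP in the gas phase, in electronic energy, above the complex of the two partners. Beside it stands a barrier of 11.9 kcal/mol at ωB97M-V/def2-TZVP//B3LYP-D3(BJ)/def2-SVP in the gas phase, in electronic energy, above the complex of the two partners.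

Which of the two new bonds has come further at that point? At the transition state, C6-C4 is further along than N8-C9. And do the two bonds change together, or one after the other? Along the path C6-C4 changes before N8-C9. In figures, C6-C4 has made half of its change by 41% of the stretch of the path in which the bonds change, and N8-C9 has made half of its change by 66% of that stretch. The path has a single stage.

Now take the same two labels, C6-C4 and N8-C9, once more: 74% into the stretch of the path in which the bonds change, the electronic energy at B3LYP-D3(BJ)/def2-SVP in the gas phase stands at 7.6 kcal/mol below the complex of the two partners; C6-C4 is 1.58 Å long (bond order 0.92), N8-C9 is 1.97 Å long (0.62). The point at 74% of that stretch is not the path's end: its energy stands 29.9 kcal/mol above the minimum at the product end of the path. The step comes with a -37.5 kcal/mol reaction energy at B3LYP-D3(BJ)/def2-SVP in the gas phase, in electronic energy, between the minima at the two ends of the path.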